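Bonds to keep track of in `CCC[C@H:8]([CH3:4])[O:6][C:3](SC)=[S:1]>>CCC[CH:8]=[CH2:4].CS[C:3](=[O:6])[SH:1]`: H4-S1 has to form, H4-C4 and C8-O6 have to break. The step drawn here, read from left to right, is a Chugaev elimination. The reactant is one molecule, a five-carbon chain carrying its oxygen on the second carbon. That carbon, C8, is a stereocentre as drawn: it bears one hydrogen, a propyl chain, the methyl carbon C4 and O6. H4 is one of the three hydrogens on C4. O6 links C8 to C3, the thiocarbonyl carbon, which also bears a methylthio group and the terminal sulfur S1. At the saddle point the reacting atoms form a ring of six atoms. Two molecules come out: the alkene `[CH2:4]=[CH:8]CCC` and `CS[C:3](=[O:6])[SH:1]`. In the alkene, C4-C8 rises to a double bond, C4 is now a methylene end, and C8 bears the propyl chain and one hydrogen. In the other product, O6-C3 rises to a double bond, C3-S1 drops to a single bond, and S1 now bears the former H4. Gas phase, electronic energies, barriers from the reactant at its lowest located minimum; the geometries come from B3LYP-D3(BJ)/def2-SVP. Between M06-2X/def2-TZVP and ωB97M-V/def2-TZVP this step's barrier moves by -1.5 kcal/mol: from 45.0 kcal/mol to 43.5 kcal/mol. For that change the class's median is -1.6 kcal/mol over 105 steps computed alike; eight of ten lie between -2.0 kcal/mol and -1.1 kcal/mol; this step lies inside that span. For a next step computed alike expect the barrier at ωB97M-V/def2-TZVP within 0.5 kcal/mol of its barrier at M06-2X/def2-TZVP plus the class's median: eight of ten or more of the counted steps lay inside. Taken as it is, this step's barrier at M06-2X/def2-TZVP misses the one at ωB97M-V/def2-TZVP by 1.5 kcal/mol; with the median added the sum reads 43.4 kcal/mol and misses by 0.1 kcal/mol: within the allowance. This step is itself among the 105 steps counted.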